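`[RhH:4]<-1(<-[C-]#[O+])(<-[P:2](C(C)C)(C(C)C)C(C)C)(<-[C-]#[O+])<-[CH2:5]=[CH:1]1[C@@](C)(O)C[C@H](O)/C=C(/CC(=O)C=C(C)C)C`

The organic partner is a terminal alkene, held side-on at Rh4 through C1 and C5, and C1 carries a carbon bearing a hydroxyl group and a methyl group. `[RhH:4]<-1(<-[C-]#[O+])(<-[P:2](C(C)C)(C(C)C)C(C)C)(<-[C-]#[O+])<-[CH2:5]=[CH:1]1[C@@](C)(O)C[C@H](O)/C=C(/CC(=O)C=C(C)C)C>>[Rh:4](<-[C-]#[O+])(<-[C-]#[O+])([C@@H:1]([CH3:5])[C@@](C[C@@H](/C=C(/CC(=O)C=C(C)C)C)O)(C)O)<-[P:2](C(C)C)(C(C)C)C(C)C` An arrow in the drawing marks a ligand atom that lends electrons to the metal, and neighbouring carbons with arrows are held side-on as one unit. In the starting complex Rh4 holds triisopropylphosphine and two carbon monoxide ligands. H4 sits on the same metal, and the chain beyond the carbinol carbon carries a second hydroxyl group, an internal alkene and a ketone. The step is an insertion of an alkene into a rhodium-hydrogen bond that gives the branched alkyl. As drawn, C5-H4 forms, and Rh4-H4 and Rh4-C5 break. The energies and coordinates come from OrbMol v2, a neural network potential. The alkene starts turned across the bond from Rh4 to H4 and must line up on the way. This is one step of the cycle, from a complex treated as already formed. Forms with the ligands rearranged were not computed.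

The forecaster worked blind, with the drawing, the type of step and a note on the start, and no number. It read the metal as a crowded hydride with a full electron count, one that would end as an alkyl with one coordination site fewer. It reasoned that the alkene had to turn until C5 lay near H4, giving up the electron donation from metal to alkene that favoured its original orientation, and that this rotation would merge with the insertion into one climb. Hydrogen was going to the terminal carbon while the metal stayed on the internal one, and the forecaster judged the new secondary alkyl strongly hindered by the neighbouring carbinol carbon and the isopropyl groups of the phosphine, which pushed its barrier somewhat above that of an unhindered terminal alkene. For the overall energy it weighed the gain from trading a metal-hydrogen bond and an alkene pi bond for a carbon-hydrogen bond and a metal-carbon bond against the weak hindered alkyl bond and the lost coordination, allowed a little back from a nearby hydroxyl group, and settled on a change just downhill. It pictured a compact saddle point, with the metal-hydrogen bond stretched only modestly and the forming carbon-hydrogen distance still long.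

The energies come first, each followed by its verdict. OrbMol v2 was fitted to ωB97M-V/def2-TZVPD, and a small network taught at that level on similar steps corrected its electronic energies. The electronic energies contain no zero-point energy, and a hydrogen moves in this step. The zero is the first minimum, in gas-phase electronic energy. The computation yields a climb of 12.3 kcal/mol to the saddle point. The barrier belongs to one initial conformer. For the barrier the forecast was 13.0 kcal/mol, 0.7 kcal/mol too high. The step ends 6.9 kcal/mol below its start, which leaves a return barrier of 19.2 kcal/mol. On end minus start the forecaster named -1.0 kcal/mol, which is 5.9 kcal/mol too high.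

The geometry follows, beginning with the hydrogen in transit. C5-H4 is 1.63 Å at the top of the barrier and 1.09 Å in the final form. The forecast of 1.70 Å for C5-H4 at the transition state proved 0.07 Å too long. In the starting form Rh4-H4 is 1.56 Å, at the top of the barrier 1.61 Å. For Rh4-H4 in the transition structure the forecast stood at 1.62 Å, 0.01 Å too long. The ring of atoms through which the hydrogen passes takes in Rh4, C1, C5 and H4. At the top of the barrier Rh4-C5 measures 2.25 Å, and Rh4-C1 is 2.14 Å at the top of the barrier. In the starting form C1-C5 is 1.39 Å, at the top of the barrier 1.43 Å, in the final form 1.54 Å, and Rh4-P2 is 2.43 Å in the starting form and 2.38 Å at the top of the barrier. The angle C1-Rh4-H4 measures 77° at the top of the barrier, and the angle Rh4-H4-C5 is 88° at the top of the barrier.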